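What does swapping the methoxy group on this diene for an acetoxy group do to its cycloaddition with the sulfur partner?

Let us start with the drawings. The methoxy member is `CO/[CH:7]=[CH:9]/[CH:3]=[CH2:4].C1CC1[CH:2]=[S:1]>>CO[C@H:7]1[CH:9]=[CH:3][CH2:4][S:1][C@H:2]1C1CC1`, and the acetoxy member is `CC(=O)O/[CH:7]=[CH:9]/[CH:3]=[CH2:4].C1CC1[CH:2]=[S:1]>>CC(=O)O[C@H:7]1[CH:9]=[CH:3][CH2:4][S:1][C@H:2]1C1CC1`. The varied group is attached to C7 through its oxygen. In the methoxy group that oxygen carries a methyl, and in the acetoxy group it carries an acetyl unit. Everything else is identical in the two reactions.

Now look at where C7 stands. It is one end of the diene, and C7-C2 forms there, so the change sits directly on an atom that gains a bond. The other end of the diene, C4, is a plain methylene end, and C4-S1 forms there. The partner supplies C2, which bears the cyclopropyl group, and S1. C2-S1 drops to a single bond, C7-C9 and C3-C4 drop to single bonds, and C9-C3 rises to a double bond. A ring of six atoms closes, holding sulfur.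

That leaves several open questions. What happens to the barrier? Does the bond at the substituted carbon respond, or the one at the other end of the diene? How evenly do the two bonds form? And where does the step end?

One convention comes with the energies: unless the sentence names something else, read every energy as electronic energy at ωB97M-V/def2-TZVP on geometries from B3LYP-D3(BJ)/def2-SVP in the gas phase and every barrier as measured from the separated molecules. For the barrier, going from the methoxy member to the acetoxy member lowers the barrier in electronic energy above the separated molecules at ωB97M-V/def2-TZVP//B3LYP-D3(BJ)/def2-SVP in the gas phase by 2.2 kcal/mol, from 12.8 kcal/mol to 10.6 kcal/mol.

Next, we can inspect each transition state bond by bond, and for that you need one definition: bond orders are Wiberg bond orders in the IAO basis, at B3LYP-D3(BJ)/def2-SVP. Begin at the carbon that carries the change. How far has C7-C2 come? The share of its change in bond order that C7-C2 has made at the transition state of the methoxy member, 36%, and that at the transition state of the acetoxy member, 35%, are about the same.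

Now move to the other end of the diene. How far has C4-S1 come? The share of its change in bond order that C4-S1 has made at the transition state of the methoxy member, 44%, is larger than that at the transition state of the acetoxy member, 36%.

How do the two bonds of the acetoxy member stand against each other? C4-S1 and C7-C2 are about equally far along at the transition state of the acetoxy member. How evenly do the bonds change in each member? The synchronicity at the transition state of the acetoxy member, 0.98, is larger than that at the transition state of the methoxy member, 0.90.

Taking the pair of new bonds as one, the two forming bonds have made 40% of their change in bond order on average at the transition state of the methoxy member, and the two forming bonds have made 35% of their change in bond order on average at the transition state of the acetoxy member. Where does each transition state sit on the path? The transition state of the methoxy member is central, and the transition state of the acetoxy member is early.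

Then comes the end of the step, where each member has its closed ring. The reaction energy in electronic energy between the separate, relaxed molecules of the two sides at ωB97M-V/def2-TZVP//B3LYP-D3(BJ)/def2-SVP in the gas phase for the methoxy member, -35.1 kcal/mol, is higher than that for the acetoxy member, -41.2 kcal/mol.

How far does the effect on the barrier hang on the method? For a second view, the barrier in electronic energy above the separated molecules at B3LYP-D3(BJ)/def2-SVP in the gas phase for the methoxy member, 7.1 kcal/mol, is higher than that for the acetoxy member, 4.4 kcal/mol.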